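`C/[CH:6]=[CH:13]/[CH2:3][O:4][c:12]1[cH:5][cH:9][c:8](Br)[cH:10][cH:2]1>>C[C@@H:6]([CH:13]=[CH2:3])[C@@H:5]1[C:12](=[O:4])[CH:2]=[CH:10][C:8](Br)=[CH:9]1`

Two bonds carry this step as drawn: C5-C6 forms and O4-C3 breaks.

The starting material is a crotyl ether of a bromophenol, with the bromine opposite the ether oxygen on the six-membered ring. The product is a brominated cyclohexadienone that carries a butenyl side chain next to its carbonyl group. The transition state has the chair shape.

Reactant end of the path, transition state, product end: in that order, the labelled atoms' IAO charges, at B3LYP-D3(BJ)/def2-SVP, in e: C5 -0.17, -0.17, -0.16; C12 0.20, 0.28, 0.36; O4 -0.33, -0.45, -0.40; C3 -0.04, -0.16, -0.29; C13 -0.16, -0.16, -0.12; C6 -0.11, -0.04, -0.07; C9 -0.14, -0.14, -0.12; C8 -0.07, -0.07, -0.07; C10 -0.13, -0.13, -0.11; C2 -0.20, -0.18, -0.18.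

C3 is the methylene carbon of the crotyl chain, and O4 is the ether oxygen that joins it to the ring; the two largest shifts toward negative charge among the labelled atoms on the way to the transition state are C3's and O4's: 0.12 e and 0.12 e. About half of the shift in charge on the labelled atoms is done by the transition state.

Once more in the order reactant end of the path, transition state, product end, the bonds that change have these Wiberg orders (IAO basis, at B3LYP-D3(BJ)/def2-SVP): C5-C6 0.00, 0.36, 0.92; O4-C3 0.94, 0.23, 0.00; C12-O4 1.07, 1.49, 1.81; C3-C13 1.02, 1.58, 1.97; C5-C12 1.34, 1.16, 0.96; C13-C6 1.91, 1.36, 1.02; C5-C9 1.47, 1.26, 1.02; C12-C2 1.37, 1.17, 1.06; C9-C8 1.39, 1.55, 1.77; C8-C10 1.42, 1.25, 1.12; C10-C2 1.42, 1.61, 1.75.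

C6 is the alkene carbon that bears the methyl group, and C5 is a ring carbon next to the one that holds the oxygen. In the calculation, of the bonds that form or break, O4-C3, which breaks, has come furthest at the transition state, 76% of its change in bond order, and C5-C6, which forms, least, 39%. A synchronicity of 1 would mean that the bonds that form or break (C5-C6 and O4-C3) have all gone through the same share of their change in bond order at the transition state; it is 0.68, and the bonds that only change their order are not counted in it.

C3 ends the step as the terminal carbon of a vinyl group, and O4 ends it as the oxygen of the ring carbonyl. The Wiberg orders of an atom's own changing bonds, summed at the reactant end of the path, then at the transition state, then at the product end: C3 (O4-C3 and C3-C13): 1.96, 1.81, 1.97, with its lowest value at the transition state; O4 (O4-C3 and C12-O4): 2.01, 1.72, 1.81, with a value at the transition state that is neither its lowest nor its highest by as much as 0.10.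

For the passage from the aryl ether to the dienone, the calculation finds a barrier in electronic energy above the reactant at its lowest located minimum at ωB97M-V/def2-TZVP//B3LYP-D3(BJ)/def2-SVP in the gas phase that comes to 40.1 kcal/mol.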